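Structures first: `[CH2:5]=[N+:7]=[N-:4].COC(=O)O[C:6]1=[CH:9]CCCC1>>COC(=O)O[C@@:6]12CCCC[C@@H:9]1[CH2:5][N:7]=[N:4]2`. On the ring partner, C6 carries the oxygen of the methyl carbonate group and C9 carries one hydrogen; the double bond C9-C6 lies inside a six-membered carbocycle. On the other partner, C5 is a methylene end bonded to the central nitrogen N7, which has the formal positive charge, and the terminal nitrogen N4 has the formal negative charge.

Comparing the two sides: C5-C9 forms and N4-C6 forms, two new bonds in all. C9-C6 drops to a single bond, and so does C5-N7. The carbonate group stays on C6. At the saddle point the reacting atoms C5, N7, N4, C6 and C9 form a ring of five atoms.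

The step drawn here, read from left to right, is a 1,3-dipolar cycloaddition of a diazo compound to an alkene.

Geometries: the saddle point and the minima on both sides were optimised at B3LYP-D3(BJ)/def2-SVP, and every other level is a single point on those geometries. Open questions for later me: how high is the barrier at each level, what is the reaction energy at each, and how large is each shift against the geometry's own level?

One convention before any energies: unless the sentence names something else, read every energy as electronic energy at B3LYP-D3(BJ)/def2-SVP in the gas phase and every barrier as measured from the separated molecules.

Start with the geometry's own level, which has a 15.2 kcal/mol barrier at B3LYP-D3(BJ)/def2-SVP in the gas phase, in electronic energy, above the separated molecules. With the basis set changed, the first single point has a 13.9 kcal/mol barrier at B3LYP-D3(BJ)/6-31G(d)//B3LYP-D3(BJ)/def2-SVP in the gas phase, in electronic energy, above the separated molecules. The next single point, on that basis set, has a 16.3 kcal/mol barrier at M06-2X/6-31G(d)//B3LYP-D3(BJ)/def2-SVP in the gas phase, in electronic energy, above the separated molecules. Returning to the basis set of the geometry level, the calculation arrives at a 14.9 kcal/mol barrier at PBE0-D3(BJ)/def2-SVP//B3LYP-D3(BJ)/def2-SVP in the gas phase, in electronic energy, above the separated molecules. The last single point has an 18.9 kcal/mol barrier at ωB97X-D/def2-SVP//B3LYP-D3(BJ)/def2-SVP in the gas phase, in electronic energy, above the separated molecules.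

Now the product side, in the same order. The geometry's own level has a reaction energy of -32.7 kcal/mol at B3LYP-D3(BJ)/def2-SVP in the gas phase, in electronic energy, between the separate, relaxed molecules of the two sides. The first single point comes with a reaction energy of -36.2 kcal/mol at B3LYP-D3(BJ)/6-31G(d)//B3LYP-D3(BJ)/def2-SVP in the gas phase, in electronic energy, between the separate, relaxed molecules of the two sides. Next stands a reaction energy of -42.3 kcal/mol at M06-2X/6-31G(d)//B3LYP-D3(BJ)/def2-SVP in the gas phase, in electronic energy, between the separate, relaxed molecules of the two sides. The third single point has a reaction energy of -40.3 kcal/mol at PBE0-D3(BJ)/def2-SVP//B3LYP-D3(BJ)/def2-SVP in the gas phase, in electronic energy, between the separate, relaxed molecules of the two sides. The last one has a reaction energy of -39.6 kcal/mol at ωB97X-D/def2-SVP//B3LYP-D3(BJ)/def2-SVP in the gas phase, in electronic energy, between the separate, relaxed molecules of the two sides.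

How large is each shift in the barrier? Taking the levels in the same order, in electronic energy in the gas phase, the change from B3LYP-D3(BJ)/def2-SVP to B3LYP-D3(BJ)/6-31G(d)//B3LYP-D3(BJ)/def2-SVP lowers the barrier, counted from the separated molecules, by 1.3 kcal/mol. Next, in electronic energy in the gas phase, the change from B3LYP-D3(BJ)/def2-SVP to M06-2X/6-31G(d)//B3LYP-D3(BJ)/def2-SVP raises the barrier, counted from the separated molecules, by 1.1 kcal/mol. For the third single point, in electronic energy in the gas phase, the change from B3LYP-D3(BJ)/def2-SVP to PBE0-D3(BJ)/def2-SVP//B3LYP-D3(BJ)/def2-SVP moves the barrier, counted from the separated molecules, by 0.3 kcal/mol: the two values count as about the same. Last, in electronic energy in the gas phase, the change from B3LYP-D3(BJ)/def2-SVP to ωB97X-D/def2-SVP//B3LYP-D3(BJ)/def2-SVP raises the barrier, counted from the separated molecules, by 3.7 kcal/mol.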